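Here is the step, as drawn: `O=C(Oc1cnc[c:2]([I:4])c1)C1CCCCC1.[Cu:3]<-1(<-[n]2c(cccc2)-c2[n]1cccc2)[N:1]1CCCC1=O>>[Cu:3]<-1([N:1]2C(=O)CCC2)(<-[n]2ccccc2-c2cccc[n]12)([c:2]1cncc(c1)OC(=O)C1CCCCC1)[I:4]`

Start at the cyclohexane ring, at the far end of the organic partner. It carries the carbonyl carbon of an ester, and the single-bonded ester oxygen sits on a pyridine ring. One ring carbon separates the oxygen-bearing carbon from C2, which holds I4 and stands meta to the ring nitrogen. From there the walk reaches the metal. The ligands on Cu3 at the start include bipyridine and a deprotonated pyrrolidinone. N1 belongs to the lactam ring and is bonded to Cu3 and to the carbonyl carbon of that ring. In kind, the step is an oxidative addition of an aryl halide to a neutral copper complex. The two drawn molecules form a single complex at the start. OrbMol v2 (a neural network potential) gave both geometries and energies. At the start the aryl halide lies beside the complex and is not bound to Cu3, so the barrier holds its whole approach. By the drawing, Cu3-C2 and Cu3-I4 form while C2-I4 breaks. The complex was taken as a singlet throughout.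

The forecaster saw the structures, the type of step, the method and a remark on the start, and no number. It took Cu3 for an electron-rich centre, fed by the pyridine donors and the anionic N1, yet it judged that copper gives up electrons reluctantly and placed the crowded product above the start. It reasoned that the pyridine ring and the acyloxy group withdrew electrons from C2 and made the C2-I4 antibonding orbital a better acceptor, which ought to trim the barrier compared with plain iodobenzene. The cyclohexyl group, it thought, lay too remote to count, and the weak carbon-iodine bond helped further. With the arene already lying beside the complex, it reckoned that the top of the barrier paid for distortion and charge separation unaided and lost some stacking contact. It judged that the new bonds from Cu3 to C2 and I4 almost repaid the broken bond, leaving the product above the start. It reasoned that a step ending above its start pointed to a fairly late top of the barrier, with the bond from Cu3 to C2 almost formed and C2-I4 stretched well past its normal length.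

OrbMol v2 aims to copy ωB97M-V/def2-TZVPD; a small network taught at that level on like steps corrected the electronic energies. Here is what came out, energies first. Energies are gas-phase electronic energy, measured from the starting form. The computation finds a barrier of 20.6 kcal/mol. A single arrangement and conformer of the partners was followed, and a lower one is not ruled out. The guess for the barrier, 24.0 kcal/mol, turned out 3.4 kcal/mol too high. The step ends 14.4 kcal/mol above its start, which leaves 6.2 kcal/mol for the reverse step. On end minus start the forecaster gave 9.0 kcal/mol, which is 5.4 kcal/mol too low.

Now the bonds, starting with the one that breaks. In the starting form C2-I4 is 2.08 Å, at the top of the barrier 2.40 Å, in the final form 3.05 Å. For C2-I4 at the transition state the guess, 2.40 Å, equals what was computed. Next comes the bond to the aryl carbon. Cu3-C2 passes from 2.06 Å at the top of the barrier to 1.90 Å in the final form. The guess of 2.00 Å for Cu3-C2 in the transition structure proved 0.06 Å too short. The iodide and the amidate nitrogen complete the set at the metal. Cu3-I4 is 2.55 Å at the top of the barrier and 2.49 Å in the final form. At the top of the barrier Cu3-N1 is 1.96 Å, in the final form 1.89 Å. The angles at the metal finish the picture. The angle C2-Cu3-I4 goes from 62° at the top of the barrier to 87° in the final form. The angle N1-Cu3-C2 passes from 93° at the top of the barrier to 84° in the final form. Just this one step of the cycle was calculated. One nitrogen of the chelating ligand is held only loosely by copper once this step has ended.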